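Let us start with what stands on the board: `C[C:5]#[N+:3][O-:2].CS[C:1]1=[CH:4]C(=O)C=CC1=O>>CS[C@:1]12C(=O)C=CC(=O)[C@H:4]1[O:2][N:3]=[C:5]2C`. On the left is a short chain: a methyl group on C5, C5 joined to N3 by a triple bond, N3 carrying the positive charge, and O2 on N3 carrying the negative charge. On the right is a six-membered ring with two carbonyl groups. The double bond we care about is C1-C4. C1 carries a methylthio group and has a carbonyl carbon as its ring neighbour. C4 carries a single hydrogen and has the other carbonyl carbon as its ring neighbour. So the two ends of this double bond differ: sulfur on one, hydrogen on the other. The remaining carbon-carbon double bond of the ring is drawn the same on both sides of the arrow.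

Now we read across the arrow. Two bonds form: C5-C1 and O2-C4. C1-C4 drops to a single bond, and C5-N3 is drawn as a double bond on the right. The methyl group stays on C5 and the methylthio group stays on C1, while C4 keeps its hydrogen. The product as drawn holds a new ring of five atoms.

As drawn, from left to right, this step is a 1,3-dipolar cycloaddition of a nitrile oxide to an alkene.

We need two conventions for the numbers to come. Unless the sentence names something else, read every energy as electronic energy at B3LYP-D3(BJ)/def2-SVP in the gas phase and every barrier as measured from the complex of the two partners. Also, by bond order is meant the Wiberg bond order in the IAO basis, by charge the IAO charge.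

Let us keep our eyes on C5 and C1, and on O2 and C4. 3% of the way along the stretch of the path in which the bonds change, the electronic energy at B3LYP-D3(BJ)/def2-SVP in the gas phase lies 9.4 kcal/mol above the complex of the two partners; C5-C1 measures 2.58 Å (bond order 0.05), O2-C4 measures 2.47 Å (0.06).

Where does the transition state lie? The transition state lies at 42% of the stretch of the path in which the bonds change.

How high does it stand? The calculation finds a 19.8 kcal/mol barrier above the complex of the two partners, in electronic energy at B3LYP-D3(BJ)/def2-SVP in the gas phase. Beside it stands a 21.0 kcal/mol barrier above the complex of the two partners, in electronic energy at ωB97M-V/def2-TZVP//B3LYP-D3(BJ)/def2-SVP in the gas phase.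

How far have the two forming bonds come at the transition state? Early or late is judged here by the bond orders: on average the two forming bonds have come 34% of their way at the transition state (early under 40%, late over 60%), which makes it early; the place on the way, in per cent of the stretch, is a second measure.

Along the path the bonds change in one stage.

We go back to the same two pairs of atoms, C5 and C1, O2 and C4. 50% of the way along the stretch of the path in which the bonds change, the electronic energy at B3LYP-D3(BJ)/def2-SVP in the gas phase lies 19.0 kcal/mol above the complex of the two partners; C5-C1 measures 2.03 Å (bond order 0.46), O2-C4 measures 2.07 Å (0.38).

The path goes on beyond the point at 50% of that stretch: the energy there is still 36.5 kcal/mol above the minimum at the product end of the path. The calculation arrives at a reaction energy of -17.5 kcal/mol between the minima at the two ends of the path, in electronic energy at B3LYP-D3(BJ)/def2-SVP in the gas phase. On the same geometries the more reliable ωB97M-V/def2-TZVP gives this step a reaction energy of -27.8 kcal/mol.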